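On seeing the structures, the forecaster thought first of the six-membered ring with its three nitrogens and of the alkene that would have to meet it.

The step in question is `[cH:4]1[cH:11][n:3][n:1][cH:6][n:5]1.CC(=O)O[CH:7]=[C:2](C)C>>CC(=O)O[C@@H:7]1[C@H:6]2[N:1]=[N:3][C@H:11]([CH:4]=[N:5]2)[C:2]1(C)C`.

As drawn, from left to right, this step is a Diels-Alder reaction of an azine with an alkene.

Partner A is `[cH:4]1[cH:11][n:3][n:1][cH:6][n:5]1`, which bears N1, N3, C4, N5, C6 and C11, and partner B is `CC(=O)O[CH:7]=[C:2](C)C`, which bears C2 and C7. In the ring, C6 sits between N1 and N5, and C11 is joined to N3 and C4. On the alkene, C7 carries the ester oxygen and C2 carries two methyl groups. Two bonds form, C11-C2 and C6-C7. C2-C7 drops to a single bond. N3-N1 rises to a double bond, and C4-N5 rises to a double bond. C11-N3, N1-C6, C4-C11 and C6-N5 each drop to a single bond.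

How long should the two new bonds be at the transition state? The forecaster reasoned that the oxygen on C7 pushes electron density onto C2. C2 would then be the nucleophilic end of the alkene and would want to lead. The forecaster thought that the two methyl groups on C2 would push its partial bond outward. Because it sits between two nitrogens, C6 was mistaken for the most electrophilic ring carbon, which in this triazine is C4. C11 was thought to be less electrophilic because it sits next to only one nitrogen. The forecaster concluded that these opposing tendencies would roughly cancel and that C6-C7 would be somewhat shorter than C11-C2.

How high should the barrier be? The forecaster judged that a ring with no extra electron-withdrawing group would be a sluggish partner. It reasoned that an enol acetate would be a weaker donor than an enol ether. It also reasoned that bringing two molecules together would add an entropic cost to the free energy.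

Where on the path should the saddle point stand? The forecaster reasoned that the ring would have to dearomatize while both bonds were still long, and it concluded that the transition state would be central.

Now the calculation. Unless the sentence names something else, read every energy as free energy (harmonic, 1 atm) at ωB97M-V/def2-TZVP on geometries from B3LYP-D3(BJ)/def2-SVP in the gas phase and every barrier as measured from the separated molecules. For this pair of molecules the calculation arrives at a barrier that comes to 37.7 kcal/mol above the separated molecules, in free energy (harmonic, 1 atm) at ωB97M-V/def2-TZVP//B3LYP-D3(BJ)/def2-SVP in the gas phase. The blind forecast of 30.0 kcal/mol for the barrier in free energy (harmonic, 1 atm) above the separated molecules at ωB97M-V/def2-TZVP//B3LYP-D3(BJ)/def2-SVP in the gas phase proved 7.7 kcal/mol too low. Next comes a 2.4 kcal/mol reaction energy between the separate, relaxed molecules of the two sides, in free energy (harmonic, 1 atm) at ωB97M-V/def2-TZVP//B3LYP-D3(BJ)/def2-SVP in the gas phase.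

What do the two new bonds look like at the top of that climb? The optimised structure has C11-C2 measuring 2.12 Å at the transition state. The forecast of 2.30 Å for C11-C2 proved 0.18 Å too long. The other new bond is C6-C7 measuring 2.11 Å. The forecast of 2.15 Å for C6-C7 proved 0.04 Å too long, which counts as a hit. The path closes with C11-C2 measuring 1.58 Å at the product end of the path and C6-C7 measuring 1.56 Å.

Which pair of frontier orbitals lies closer in energy? The gap from the HOMO of partner A to the LUMO of partner B at B3LYP-D3(BJ)/def2-SVP, 6.4 eV, is larger than the gap from the HOMO of partner B to the LUMO of partner A at B3LYP-D3(BJ)/def2-SVP, 4.0 eV.

Does charge pass between the partners on the way up? By bond order is meant the Wiberg bond order in the IAO basis, by charge the IAO charge, at B3LYP-D3(BJ)/def2-SVP. On that count, partner A has taken up 0.15 e of charge at the transition state.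

What has become of the ring and the alkene at the saddle point? The ring has N3-N1 with a bond order of 1.65 at the transition state and C4-N5 with a bond order of 1.64. Among its other bonds stand C11-N3 with a bond order of 1.21, N1-C6 with a bond order of 1.20 and C4-C11 with a bond order of 1.19. The alkene keeps C2-C7 with a bond order of 1.34.

One question remains: how far have the new bonds come? The saddle point carries C11-C2 with a bond order of 0.42 and C6-C7 with a bond order of 0.43. The path runs in one stage. C11-C2 and C6-C7 are about equally far along at the transition state. The two forming bonds have made 46% of their change in bond order on average at the transition state. The blind forecast that the transition state would be central holds: the saddle point is central.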